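Question: how high is the barrier for turning `C=NCC(N)OC` into `COCN1CC1N`, judged from related reactions, and how does that judgement stand beside the calculation?

What can be said about this barrier before anything is computed for this molecule? The answer begins with the drawings. With labels the reaction is `C[O:1][CH:3](N)C[N:6]=[CH2:5]>>C[O:1][CH2:5][N:6]1C[CH:3]1N`. In the reactant the methoxy oxygen O1 is bonded to C3, the carbon that also bears the amino group. A methylene carbon links C3 to the imine nitrogen N6, and N6 is doubly bonded to the terminal methylene carbon C5. In the product O1 is bonded to C5, and N6 is bonded to C3, so a three-membered ring of N6, C3 and the linking methylene carbon has closed. Read off the two structures, C3-N6 forms, C5-O1 forms and C3-O1 breaks, while C5-N6 drops to a single bond. The reacting atoms O1, C3, N6 and C5 form a ring of four atoms at the transition state.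

To which group of reactions does this bond change belong, and over which reactions are its numbers counted? The members of the class share this much: C3-N6 and C5-O1 form, C3-O1 breaks, and C5-N6 changes its bond order, from one reactant molecule, in the RGD1 data set, computed anew at B3LYP-D3(BJ)/def2-SVP. Nothing else is shared by rule. The numbers of the class are counted over 47 of the reactions of this class from the RGD1 data set that we have computed anew, each with a path of our own that joins its two ends.

An energy is needed next, and its convention comes with it: energies are given in electronic energy at ωB97M-V/def2-TZVP//B3LYP-D3(BJ)/def2-SVP in the gas phase, unless something else is named, and a barrier is counted from the minimum at the reactant end of the path. The anchor is a median barrier of the class of 63.2 kcal/mol in electronic energy above the minimum at the reactant end of the path. Beside it stands a median reaction energy of the class of 21.1 kcal/mol in electronic energy.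

What does the card say for this molecule when this molecule is left out of the count? Here the class card's estimate of 64.5 kcal/mol for the barrier in electronic energy above the minimum at the reactant end of the path at ωB97M-V/def2-TZVP//B3LYP-D3(BJ)/def2-SVP in the gas phase, made without this reaction, came out 12.6 kcal/mol too high. How reliable is such an estimate across the counted reactions? The test of the card on itself yields a mean absolute error of 12.3 kcal/mol for the card's own estimate of the barrier in electronic energy (the median of the other members), each member left out in turn.

Now the molecule's own energies. The calculation finds a barrier of 51.9 kcal/mol in electronic energy above the minimum at the reactant end of the path at ωB97M-V/def2-TZVP//B3LYP-D3(BJ)/def2-SVP in the gas phase. From end to end the path has a reaction energy of 11.3 kcal/mol in electronic energy between the minima at the two ends of the path at ωB97M-V/def2-TZVP//B3LYP-D3(BJ)/def2-SVP in the gas phase.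

Where do the three bonds stand at the saddle point? The class supplies a median C5-O1 length of 1.72 Å at the transition states of the class and a median C3-O1 length of 2.18 Å. For the ring-closing bond, the class card's estimate of 2.18 Å for C3-N6 at the transition state, made without this reaction, came out 0.16 Å too short. For the new bond to oxygen, the class card's estimate of 1.72 Å for C5-O1 at the transition state, made without this reaction, came out 0.16 Å too long. For the breaking bond, the class card's estimate of 2.17 Å for C3-O1 at the transition state, made without this reaction, came out 0.17 Å too short. The optimised saddle point itself has C3-N6 at 2.34 Å and C5-O1 at 1.56 Å and C3-O1 at 2.34 Å at the transition state. How do the two bonds to O1 compare in length there? In the optimised geometry, C5-O1 at the transition state, 1.56 Å, is shorter than C3-O1, 2.34 Å. How far has the ring closure come beside the other two changes? For that question, bond orders are Wiberg bond orders in the IAO basis, at B3LYP-D3(BJ)/def2-SVP. By this measure C5-O1 is further along than C3-N6 at the transition state. Likewise, at the transition state, C3-N6 is less advanced than C3-O1. As for the place along the path, the saddle point is central.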